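A forecaster given only the drawing sees the atoms, the two bonds that break, the level and the medium; every number of the calculation stays hidden. The step as drawn is `C[C@H]1C[C@@H:4]2[CH:6]=[N:7][C@@:9]1(C)[N:1]=[N:5]2>>C[C@H]1C[CH:4]=[CH:6][N:7]=[C:9]1C.[N:5]#[N:1]`. The step drawn here, read from left to right, is a retro-Diels-Alder loss of dinitrogen from the bicyclic adduct of an azine and an alkene. The drawn bicycle contains a six-membered ring of five carbons and one nitrogen. C9 carries a methyl group and is bonded to N7, which is joined by a double bond to C6. C6 is bonded to C4, and the ring runs on from C4 through a methylene group and a carbon bearing the second methyl group back to C9. A bridge of two nitrogen atoms, N1 and N5, joined by a double bond, spans C9 and C4. Two bonds break, C9-N1 and N5-C4. N1-N5 leaves as dinitrogen and rises to a triple bond. In the ring, C4-C6 rises to a double bond, C6-N7 drops to a single bond and C9-N7 rises to a double bond.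

The forecaster reasoned that the two bridge bonds would not be equivalent. Partial cleavage at the quaternary carbon C9 would leave a tertiary centre stabilised by the neighbouring nitrogen lone pair and the developing conjugation, so C9-N1 should be the more advanced bond. C4 was thought to gain less stabilisation from the adjacent imine carbon C6, so N5-C4 should lag. The forecaster expected a strong stretch of C9-N1 and a moderate lengthening of N5-C4. For the height of the barrier, the forecaster argued that the developing conjugation and the very stable dinitrogen product would pull the energy of the transition state down. The methyl group on C9 and the adjacent imine should lower the barrier a little further. The transition state was expected to be central in geometry. Both bonds should be partly broken at that point, and the nitrogen-nitrogen bond should be partway to triple.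

Energies come next. The level is ωB97M-V/def2-TZVP//B3LYP-D3(BJ)/def2-SVP in the gas phase and the energies are given in electronic energy, unless something else is named; a barrier is counted from the minimum at the reactant end of the path. Overall, the calculation gives a -35.8 kcal/mol reaction energy in electronic energy between the minima at the two ends of the path at ωB97M-V/def2-TZVP//B3LYP-D3(BJ)/def2-SVP in the gas phase. For the climb to the saddle point it gives a barrier of 10.6 kcal/mol in electronic energy above the minimum at the reactant end of the path at ωB97M-V/def2-TZVP//B3LYP-D3(BJ)/def2-SVP in the gas phase. The blind forecast of 30.0 kcal/mol for the barrier in electronic energy above the minimum at the reactant end of the path at ωB97M-V/def2-TZVP//B3LYP-D3(BJ)/def2-SVP in the gas phase was 19.4 kcal/mol too high.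

The saddle point itself has a single imaginary frequency of 501i cm-1, and the path runs in one stage. At the C9 end of the bridge, the optimised structures have C9-N1 at 1.52 Å at the reactant end of the path and C9-N1 at 1.80 Å at the transition state. The forecast of 2.20 Å for C9-N1 was 0.40 Å too long. The C4 end of the bridge has N5-C4 at 1.51 Å at the reactant end of the path and N5-C4 at 1.84 Å at the transition state. The forecast of 1.85 Å for N5-C4 was 0.01 Å too long, which counts as a hit. N5-C4 at the transition state, 1.84 Å, is longer than C9-N1, 1.80 Å.

Bonding comes into view through a further measure: by bond order is meant the Wiberg bond order in the IAO basis, by charge the IAO charge, at B3LYP-D3(BJ)/def2-SVP. The bond order of C9-N1 at the transition state, 0.57, and that of N5-C4, 0.57, are about the same. Within the bridge, the two nitrogens share a bond order of 2.32 for N1-N5 at the transition state. Around the ring, the computed structure has a bond order of 1.24 for C9-N7, a bond order of 1.24 for C4-C6 and a bond order of 1.59 for C6-N7. C9-N1 has covered 37% of the way to its product bond order, and N5-C4 has covered 39% of the way to its product bond order. Along the path N5-C4 and C9-N1 change together, and at the transition state, N5-C4 and C9-N1 are about equally far along. The two breaking bonds have made 38% of their change in bond order on average at the transition state. As to the position of the saddle point on the path, the blind forecast that the transition state would be central does not hold: the saddle point is early.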